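Every bond stays put across this step, and the arm with its guanidine group, the sulfonyl link, the fused aromatic ring system and its methyl group all read the same at both ends. Here is the molecule: `O=[C:1]([C@@H:2](NS(c1cccc2c1NC[C@H](C)C2)(=O)=O)CCCN=C(N)N)[N:4]1[CH2:5][C@H:8]([OH:7])[CH2:9][CH2:6][CH2:3]1`. The moving part is the ring C3-C6-C9-C8-C5-N4, hanging off the carbonyl carbon C1 through N4.

The source of coordinates and energies is OrbMol v2, a neural network potential. Walking round the ring, N4 carries C1, C8 carries the hydroxyl oxygen O7, and C3, C6, C9 and C5 are plain methylene carbons. What happens here is a piperidine ring leaving its chair. O7 on C8 is equatorial in the starting chair. A chair stands at the start and a twist-boat at the end.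

The forecaster looked first at N4: acylated, it had to lie almost planar and share its electrons with the carbonyl on C1, which flattened one corner of the ring and took away one set of gauche and eclipsing contacts around nitrogen. On that reasoning the chair looked a little easier to distort than in plain cyclohexane and the twist-boat a little less penalised, and both the barrier and the end state were set slightly below the carbocyclic values. The amide also carried a cost, with its oxygen and C2 pressing on the equatorial hydrogens of C3 and C5, but those contacts were judged to change little as the ring twisted. The hydroxyl O7 was thought to pay a small steric price in an isoclinal or pseudo-axial seat in the twist-boat, and to win about as much back from a hydrogen bond to the amide oxygen or to the sulfonyl or guanidine groups of the flexible arm. The transition state was pictured as a half-chair-like form with torsional strain around C6-C9 and C9-C8, where the amide gave no relief. With those reasons in hand, the forecaster committed to a figure for the barrier and another for the twist-boat above the chair.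

Now for the calculation. The potential was built to copy ωB97M-V with def2-TZVPD. Time to read the energy ledger along the path. The scale is gas-phase electronic energy, from the starting form, save where noted. The path crosses a saddle point 7.7 kcal/mol above the start in electronic energy. One starting conformer stands behind the barrier. The guess for the barrier in electronic energy, 9.5 kcal/mol, came out 1.8 kcal/mol too high. Adding thermal terms gives a free energy barrier of 7.8 kcal/mol at 298 K (Grimme's treatment of low modes). The step ends 3.6 kcal/mol above its start in electronic energy. The guess for the end minus the start in electronic energy, 4.5 kcal/mol, was 0.9 kcal/mol too high. In free energy at 298 K, the end minus the start is 3.6 kcal/mol. That leaves a return barrier of 4.1 kcal/mol in electronic energy. Two geometry readings finish the notes. The total pucker of the ring is 0.58 Å in the chair, 0.60 Å in the transition state and 0.77 Å in the twist-boat. The departure from flat about C1-N4 measures about 5° in the transition structure. This is the first leg of a ring inversion; the way on to the other chair was not computed.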